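In `C/[CH:9]=[CH:6]/[CH2:2][O:4]/[CH:8]=[CH:1]\Br` an ether oxygen, O4, joins two unsaturated halves. On one side stands the methylene carbon C2, bonded to C6, which is doubly bonded to C9; C9 bears a methyl group. On the other side O4 is bonded to C8, which is doubly bonded to C1; C1 bears the bromine. The ends of the chain, C1 and C9, are not bonded to each other in the reactant. In the product `C[C@@H:9]([CH:6]=[CH2:2])[C@H:1](Br)[CH:8]=[O:4]` they are. C1-C9 forms and O4-C2 breaks. C8-O4 rises to a double bond, and C2-C6 rises to a double bond. C1-C8 drops to a single bond, and C6-C9 drops to a single bond. The result is an aldehyde with the bromine on the carbon next to the carbonyl group, a methyl branch on C9 and a terminal alkene. At the saddle point the reacting atoms form a ring of six atoms, in a chair shape.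

From the structures the forecaster expected a shift in one stage, with no intermediate and no separation of charge. The forecaster reasoned that the methyl group on C9 would take a pseudoequatorial place in the chair and would cost next to nothing. The forecaster thought that the bromine on C1 would be forced pseudoaxial, and it reasoned that this should put the barrier somewhat above that of the unsubstituted parent. For the reaction energy, the forecaster argued that the new carbonyl group would be the main driving force. It reasoned that the move of the bromine from a vinylic carbon to a saturated one beside the carbonyl should trim the energy released slightly.

A word on conventions comes next: what follows is electronic energy at ωB97M-V/def2-TZVP on geometries from B3LYP-D3(BJ)/def2-SVP in the gas phase wherever nothing else is named, with each barrier counted from the reactant at its lowest located minimum. For this saddle point the calculation gives a 31.9 kcal/mol barrier in electronic energy above the reactant at its lowest located minimum at ωB97M-V/def2-TZVP//B3LYP-D3(BJ)/def2-SVP in the gas phase. On the height of that climb, the blind forecast of 31.0 kcal/mol for the barrier in electronic energy above the reactant at its lowest located minimum at ωB97M-V/def2-TZVP//B3LYP-D3(BJ)/def2-SVP in the gas phase came out 0.9 kcal/mol too low, which counts as a hit. Between the two sides lies a -17.3 kcal/mol reaction energy in electronic energy between the separate, relaxed molecules of the two sides at ωB97M-V/def2-TZVP//B3LYP-D3(BJ)/def2-SVP in the gas phase. The blind forecast of -17.0 kcal/mol for the reaction energy in electronic energy between the separate, relaxed molecules of the two sides at ωB97M-V/def2-TZVP//B3LYP-D3(BJ)/def2-SVP in the gas phase came out 0.3 kcal/mol too high, which counts as a hit.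

The same saddle point carries other numbers as well. The path that leads down from it ends in a minimum of its own, and the optimised structures yield a 31.9 kcal/mol barrier in electronic energy above the minimum at the reactant end of the path at ωB97M-V/def2-TZVP//B3LYP-D3(BJ)/def2-SVP in the gas phase. As to the level of theory, with the saddle point and the minima on both sides kept as optimised at B3LYP-D3(BJ)/def2-SVP, the barrier in electronic energy above the reactant at its lowest located minimum in the gas phase comes to 25.8 kcal/mol at B3LYP-D3(BJ)/def2-SVP, 30.5 kcal/mol at B3LYP/6-31G(d), 29.3 kcal/mol at PBE0-D3(BJ)/def2-SVP, 33.7 kcal/mol at ωB97X-D/def2-SVP and 31.9 kcal/mol at ωB97M-V/def2-TZVP. Against the level of the geometry itself, going from B3LYP-D3(BJ)/def2-SVP to B3LYP/6-31G(d)//B3LYP-D3(BJ)/def2-SVP, in electronic energy in the gas phase, raises the barrier, counted from the reactant at its lowest located minimum, by 4.7 kcal/mol. Likewise, going from B3LYP-D3(BJ)/def2-SVP to PBE0-D3(BJ)/def2-SVP//B3LYP-D3(BJ)/def2-SVP, in electronic energy in the gas phase, raises the barrier, counted from the reactant at its lowest located minimum, by 3.5 kcal/mol. For the third of these levels, going from B3LYP-D3(BJ)/def2-SVP to ωB97X-D/def2-SVP//B3LYP-D3(BJ)/def2-SVP, in electronic energy in the gas phase, raises the barrier, counted from the reactant at its lowest located minimum, by 7.9 kcal/mol. The medium remains. For acetonitrile, going from the gas phase to a conductor-like polarizable continuum model of acetonitrile at B3LYP-D3(BJ)/def2-SVP, in electronic energy, moves the barrier, counted from the reactant at its lowest located minimum, by 0.9 kcal/mol, which counts as about the same, and going from the gas phase to the SMD (solvation model based on density) continuum model of acetonitrile at B3LYP-D3(BJ)/def2-SVP, in electronic energy, moves the barrier, counted from the reactant at its lowest located minimum, by 0.3 kcal/mol, which counts as about the same. For toluene, going from the gas phase to a conductor-like polarizable continuum model of toluene at B3LYP-D3(BJ)/def2-SVP, in electronic energy, moves the barrier, counted from the reactant at its lowest located minimum, by 0.4 kcal/mol, which counts as about the same, and going from the gas phase to the SMD (solvation model based on density) continuum model of toluene at B3LYP-D3(BJ)/def2-SVP, in electronic energy, moves the barrier, counted from the reactant at its lowest located minimum, by 0.0 kcal/mol, which counts as about the same.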